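Two molecules enter both paths. One is `C[N+:6](=[CH2:8])[N-:2]C(=O)C(F)(F)F`, where the methylene end C8 is doubly bonded to the cationic N6, which also bears a methyl group, and the formally negative N2 carries the trifluoroacetyl group. The other is the terminal alkyne `CCOC[C:1]#[CH:4]`, whose C1 bears the ethoxymethyl group and whose C4 bears hydrogen. The reacting atoms are the same on both paths; what differs is which end of the triple bond meets which end of the other molecule.

The substituted carbon at nitrogen path is drawn as `C[N+:6](=[CH2:8])[N-:2]C(=O)C(F)(F)F.CCOC[C:1]#[CH:4]>>CCOC[C:1]1=[CH:4][CH2:8][N:6](C)[N:2]1C(=O)C(F)(F)F`: C8-C4 forms and N2-C1 forms. The ring of `CCOC[C:1]1=[CH:4][CH2:8][N:6](C)[N:2]1C(=O)C(F)(F)F` runs C1, C4, C8, N6, N2 and back to C1, and the ethoxymethyl group on C1 stands on the atom neighbouring N2 with its trifluoroacetyl group. The substituted carbon at carbon path is drawn as `C[N+:6](=[CH2:8])[N-:2]C(=O)C(F)(F)F.CCOC[C:1]#[CH:4]>>CCOC[C:1]1=[CH:4][N:2](C(=O)C(F)(F)F)[N:6](C)[CH2:8]1`: C8-C1 forms and N2-C4 forms. The ring of `CCOC[C:1]1=[CH:4][N:2](C(=O)C(F)(F)F)[N:6](C)[CH2:8]1` runs C1, C8, N6, N2, C4 and back to C1, and there C4, bearing hydrogen, stands between C1 and N2. Each product is a ring of five atoms, two of them nitrogen. On both paths C8-N6 drops to a single bond and C1-C4 drops from a triple to a double bond.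

Three questions stand open at this fork. How far have the new bonds come at each transition state? How high is each barrier? What distinguishes the two transition states?

By bond order is meant the Wiberg bond order in the IAO basis, by charge the IAO charge, at B3LYP-D3(BJ)/def2-SVP. The pair that joins C1 to N2 comes up for inspection: C8-C4 stands at 38% of its change in bond order at the transition state of the substituted carbon at nitrogen path, and N2-C1 stands at 15% of its change in bond order. Which of these two has come further? C8-C4 is further along than N2-C1 at the transition state of the substituted carbon at nitrogen path. The other path brings C8-C1 and N2-C4 into play: C8-C1 stands at 31% of its change in bond order at the transition state of the substituted carbon at carbon path, and N2-C4 stands at 23% of its change in bond order. And where do these structures stand along their paths? The transition state is early in both paths.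

Now the heights. Here the level is ωB97M-V/def2-TZVP//B3LYP-D3(BJ)/def2-SVP in the gas phase, energies are told in electronic energy and a barrier is measured from the separated molecules, save where something else is named. In the calculation, going from the substituted carbon at nitrogen path to the substituted carbon at carbon path raises the barrier in electronic energy above the separated molecules at ωB97M-V/def2-TZVP//B3LYP-D3(BJ)/def2-SVP in the gas phase by 1.7 kcal/mol, from 10.4 kcal/mol to 12.1 kcal/mol. Between the two orientations, the substituted carbon at nitrogen path is favoured over the substituted carbon at carbon path, of the paths computed.

What separates the two transition states? C8 takes part in a new bond on both paths, and its charges can be set side by side: the charge on C8 at the transition state of the substituted carbon at carbon path, -0.12 e, is more positive than that at the transition state of the substituted carbon at nitrogen path, -0.15 e. At N2 the calculation finds a charge of -0.33 e on N2 at the transition state of the substituted carbon at nitrogen path, beside a charge of -0.31 e on N2 at the transition state of the substituted carbon at carbon path. The two alkyne carbons come next. The path that joins C8 to C4 shows a charge of 0.00 e on C1 at the transition state of the substituted carbon at nitrogen path and a charge of -0.25 e on C4. The path that joins C8 to C1 shows a charge of -0.10 e on C1 at the transition state of the substituted carbon at carbon path and a charge of -0.16 e on C4.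

And the two products? The reaction energy in electronic energy between the separate, relaxed molecules of the two sides at ωB97M-V/def2-TZVP//B3LYP-D3(BJ)/def2-SVP in the gas phase on the substituted carbon at nitrogen path, -60.1 kcal/mol, and that on the substituted carbon at carbon path, -59.2 kcal/mol, are about the same. The geometries themselves come from a second method, and its barriers stand beside those above: the barrier in electronic energy above the separated molecules at B3LYP-D3(BJ)/def2-SVP in the gas phase on the substituted carbon at carbon path, 5.3 kcal/mol, is higher than that on the substituted carbon at nitrogen path, 4.2 kcal/mol.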